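The bonds to be made and broken carry their atom labels in the reaction as drawn: `CCC(=O)[C@@:3]1(CC)[CH2:8][C:2](=O)[O:6]1>>CCC(=O)[C:3](CC)=[O:6].O=[C:2]=[CH2:8]`. The step drawn here, read from left to right, is a [2+2] cycloreversion of a beta-lactone to a ketene and a carbonyl compound.

C8-C3 breaks and O6-C2 breaks. C8-C2 rises to a double bond and C3-O6 rises to a double bond. All four changes lie among the same four atoms, C3, C8, C2 and O6.

The reactant is built on a four-membered ring of three carbons and one oxygen. Going round it, C3 is bonded to C8, C8 to C2, C2 to O6, and O6 back to C3. C2 is the lactone carbonyl carbon: it carries a carbonyl oxygen outside the ring, which has no label and stays on C2 through the step. C8 is a methylene group, with two hydrogens and no other substituent. C3 carries the substituents of the molecule, an ethyl group and a propanoyl group, beside its ring bonds to C8 and O6. With four different groups on it, C3 is a stereocentre, the only one in the reactant. The propanoyl carbonyl is attached directly to C3, and neither it nor the ethyl group has a bond on the list of changes.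

The ring opens into two separate molecules. One is ketene, where C2 bears two double bonds, one to C8 and one to its carbonyl oxygen, and C8 is a terminal methylene carbon. The other is a diketone: C3 now bears O6 as a new carbonyl oxygen, directly beside the propanoyl carbonyl, with an ethyl group at each end of the molecule. C3 is no stereocentre there.

Gas phase, electronic energies, barriers from the reactant at its lowest located minimum; the geometries come from B3LYP-D3(BJ)/def2-SVP. At B3LYP-D3(BJ)/def2-SVP this step's barrier is 52.6 kcal/mol, at B3LYP-D3(BJ)/def2-TZVP 50.0 kcal/mol: a move by -2.6 kcal/mol. Its class, 164 steps computed alike, has a median of -2.8 kcal/mol for that change, with eight of ten from -3.6 kcal/mol to -2.3 kcal/mol: this step lies inside that span. A next step of this class computed alike: its barrier at B3LYP-D3(BJ)/def2-SVP plus the class's median, give or take 0.8 kcal/mol, is what to expect at B3LYP-D3(BJ)/def2-TZVP: it held in eight of ten or more of these steps. This step's own sum, 49.8 kcal/mol, misses its barrier at B3LYP-D3(BJ)/def2-TZVP by 0.2 kcal/mol: within the allowance; with nothing added the two barriers lie 2.6 kcal/mol apart; this step is one of the 164 steps counted. With the geometries unchanged, a better level, ωB97M-V/def2-TZVP, gives this step a barrier of 58.2 kcal/mol.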